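A: The forecaster thought first of what the ring gives up on opening. The reactant is `C[c:3]1[n:8][cH:1][c:2](O)[nH:5]1`, a ring of five atoms, with the methyl group on C3, the hydroxy group on C2 and the hydrogen on N5.

B: And the product?

A: An open chain, `[H]/[N:5]=[C:2](\O)[CH:1]=[N+:8]=[C-:3]C`. C3-N5 breaks. In the drawing N5 ends as an imine nitrogen on C2, N8 carries a formal positive charge and C3 a formal negative one.

B: What did the forecaster make of that charge pattern?

A: The forecaster reasoned that two costs would add. It thought the stabilization of the cyclic pi system would have to be surrendered completely. It also thought that a charge-separated open chain should lie high above a neutral closed ring when no medium surrounds it.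

B: And the substituents?

A: The forecaster judged that the hydroxy group and the methyl group would hardly alter the cost.

B: How did that lead to a position for the transition state?

A: The forecaster argued that a product so high in energy should make the transition state look like the product. It expected the ring bond to be stretched past normal bonding before the conjugation of the open chain could take over. The barrier was expected to lie only a little above the reaction energy.

B: Then to the calculation. How does the path look?

A: The calculation finds that the path runs in one stage, and the saddle point has a single imaginary frequency of 217i cm-1.

B: How long is the breaking bond?

A: The calculation gives C3-N5 measuring 1.38 Å at the reactant end of the path, and then C3-N5 measuring 2.44 Å at the transition state.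

B: I would want bond orders beside the lengths. How are they defined?

A: On definitions, the bond orders are of Wiberg's kind, in the IAO basis and the charges are IAO charges, at B3LYP-D3(BJ)/def2-SVP. The calculation gives C3-N5 with a bond order of 0.21 at the transition state, and C3-N5 has made 87% of its change in bond order.

B: What about the neighbours of that bond?

A: The saddle point shows C3-N8 with a bond order of 2.04, C2-N5 with a bond order of 1.68 and C1-C2 with a bond order of 1.13.

B: Does the drawn charge separation appear in the charges?

A: For the nitrogen the calculation gives N5 with a charge of -0.26 e at the reactant end of the path and N5 with a charge of -0.52 e at the transition state. For the carbon it gives C3 with a charge of 0.19 e at the reactant end of the path and C3 with a charge of 0.12 e at the transition state.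

B: Now the energies. By what convention?

A: As a convention, unless something else is named, an energy here is an electronic energy at ωB97M-V/def2-TZVP on geometries from B3LYP-D3(BJ)/def2-SVP in the gas phase, and a barrier is counted from the minimum at the reactant end of the path. The calculation gives a barrier of 57.1 kcal/mol in electronic energy above the minimum at the reactant end of the path at ωB97M-V/def2-TZVP//B3LYP-D3(BJ)/def2-SVP in the gas phase.

B: And the open chain itself?

A: For the step as a whole the calculation gives a reaction energy of 54.3 kcal/mol in electronic energy between the minima at the two ends of the path at ωB97M-V/def2-TZVP//B3LYP-D3(BJ)/def2-SVP in the gas phase.

B: How do the other functionals see the saddle point?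

A: According to the calculation, the same saddle point gives a barrier in electronic energy above the minimum at the reactant end of the path in the gas phase of 53.1 kcal/mol at B3LYP-D3(BJ)/def2-SVP, 58.0 kcal/mol at M06-2X/def2-TZVP and 57.1 kcal/mol at ωB97M-V/def2-TZVP.

B: Then the guesses, one at a time. The position on the path?

A: On the position, the blind forecast that the transition state would be late holds: the transition state is late.

B: The length of the ring bond?

A: On the length, the blind forecast of 2.05 Å for C3-N5 at the transition state came out 0.39 Å too short.

B: And the height?

A: On the height, the blind forecast of 62.0 kcal/mol for the barrier in electronic energy above the minimum at the reactant end of the path at ωB97M-V/def2-TZVP//B3LYP-D3(BJ)/def2-SVP in the gas phase came out 4.9 kcal/mol too high.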